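In `[CH2:1]=[CH:11][CH2:3][O:7][c:10]1cc[c:5](C2CC2)[cH:2][cH:4]1` the ether oxygen O7 sits on ring carbon C10 and carries an allyl chain, C3 to C11 to C1. The neighbouring ring carbon C4 bears only a hydrogen. A cyclopropyl group stands on C5, which is joined to C4 through C2 and lies outside the reacting ring. To reach `[CH2:3]=[CH:11][CH2:1][C@H:4]1[CH:2]=[C:5](C2CC2)C=C[C:10]1=[O:7]`, C4-C1 forms and O7-C3 breaks, while C10-O7 and C3-C11 rise to double bonds and C11-C1 drops to a single bond. Six atoms, C1, C11, C3, O7, C10 and C4, make up the ring at the saddle point, whose shape is a boat.

The forecaster reasoned that a boat arrangement should cost more than a chair, and it expected the barrier to lie somewhat above that of a chair path in the parent allyl aryl ether. The cyclopropyl group was thought to be remote from the reacting bonds, so the forecaster assumed that it would hardly move the barrier. For the reaction energy, the forecaster argued that the ring would give up its cyclic conjugation, and that the new carbonyl group and the new carbon-carbon bond should repay only part of this. The dienone was therefore expected to lie above the ether.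

A convention is needed for the energies: unless something else is named, an energy here is an electronic energy at ωB97M-V/def2-TZVP on geometries from B3LYP-D3(BJ)/def2-SVP in the gas phase, and a barrier is counted from the reactant at its lowest located minimum. For this saddle point the calculation finds a 44.8 kcal/mol barrier in electronic energy above the reactant at its lowest located minimum at ωB97M-V/def2-TZVP//B3LYP-D3(BJ)/def2-SVP in the gas phase. On the height of the climb, the blind forecast of 38.0 kcal/mol for the barrier in electronic energy above the reactant at its lowest located minimum at ωB97M-V/def2-TZVP//B3LYP-D3(BJ)/def2-SVP in the gas phase lies 6.8 kcal/mol under the calculated value. The blind forecast of 9.0 kcal/mol for the reaction energy in electronic energy between the separate, relaxed molecules of the two sides at ωB97M-V/def2-TZVP//B3LYP-D3(BJ)/def2-SVP in the gas phase lies 0.4 kcal/mol over the calculated value and counts as a hit.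

The same saddle point can be quoted in other kinds of energy. Zero-point energy is the vibrational energy that a molecule keeps even in its lowest vibrational state. Including it leads to a 43.0 kcal/mol barrier in electronic energy with zero-point energy above the reactant at its lowest located minimum at ωB97M-V/def2-TZVP//B3LYP-D3(BJ)/def2-SVP in the gas phase. The thermal terms then yield a 42.8 kcal/mol barrier in enthalpy above the reactant at its lowest located minimum at ωB97M-V/def2-TZVP//B3LYP-D3(BJ)/def2-SVP in the gas phase. With entropy included, the result is a 43.8 kcal/mol barrier in free energy (harmonic, 1 atm) above the reactant at its lowest located minimum at ωB97M-V/def2-TZVP//B3LYP-D3(BJ)/def2-SVP in the gas phase. Treating the low modes differently produces a 43.4 kcal/mol barrier in free energy (low modes after Grimme, 1 atm) above the reactant at its lowest located minimum at ωB97M-V/def2-TZVP//B3LYP-D3(BJ)/def2-SVP in the gas phase. The other standard state corresponds to a 43.8 kcal/mol barrier in free energy (harmonic, 1 M) above the reactant at its lowest located minimum at ωB97M-V/def2-TZVP//B3LYP-D3(BJ)/def2-SVP in the gas phase.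

The level of theory is the remaining choice, and the barrier in electronic energy above the reactant at its lowest located minimum in the gas phase, always with the saddle point and the minima on both sides as optimised at B3LYP-D3(BJ)/def2-SVP, comes to 37.6 kcal/mol at B3LYP-D3(BJ)/def2-SVP, 44.7 kcal/mol at M06-2X/6-311+G(d,p), 39.6 kcal/mol at PBE0-D3(BJ)/def2-TZVP, 42.7 kcal/mol at ωB97X-D/6-311+G(d,p) and 44.8 kcal/mol at ωB97M-V/def2-TZVP. Against the level of the geometry, going from B3LYP-D3(BJ)/def2-SVP to PBE0-D3(BJ)/def2-TZVP//B3LYP-D3(BJ)/def2-SVP, in electronic energy in the gas phase, raises the barrier, counted from the reactant at its lowest located minimum, by 1.9 kcal/mol. Next, going from B3LYP-D3(BJ)/def2-SVP to ωB97X-D/6-311+G(d,p)//B3LYP-D3(BJ)/def2-SVP, in electronic energy in the gas phase, raises the barrier, counted from the reactant at its lowest located minimum, by 5.1 kcal/mol. Finally, going from B3LYP-D3(BJ)/def2-SVP to M06-2X/6-311+G(d,p)//B3LYP-D3(BJ)/def2-SVP, in electronic energy in the gas phase, raises the barrier, counted from the reactant at its lowest located minimum, by 7.1 kcal/mol.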